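Which bonds, named by their atom labels, have to be made and broken in `[CH:2]#[N+:4][S-:8].C[C:3](C)=[CH:5]c1c(F)c(F)c(F)c(F)c1F>>C[C:3]1(C)[S:8][N:4]=[CH:2][C@@H:5]1c1c(F)c(F)c(F)c(F)c1F`?

The step drawn here, read from left to right, is a 1,3-dipolar cycloaddition of a nitrile sulfide to an alkene.

Two bonds form: C2-C5 and S8-C3. Two bonds already present change as drawn: C2-N4 drops from a triple to a double bond, and C5-C3 drops to a single bond.

What does each molecule bring to those bonds? The nitrile sulfide `[CH:2]#[N+:4][S-:8]` is a chain of three heavy atoms, C2, N4 and S8. C2 carries one hydrogen and no other substituent. N4 bears a formal positive charge, and S8, at the far end of the chain, bears a formal negative charge. The alkene `C[C:3](C)=[CH:5]c1c(F)c(F)c(F)c(F)c1F` has its double bond between C3 and C5, and the two carbons are substituted differently. C3 carries two methyl groups. C5 carries one hydrogen and a phenyl ring with a fluorine atom on each of its five free positions.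

What does the product look like as drawn? It is `C[C:3]1(C)[S:8][N:4]=[CH:2][C@@H:5]1c1c(F)c(F)c(F)c(F)c1F`, a five-membered ring whose atoms run in the sequence C3, S8, N4, C2, C5. The two methyl groups stand on C3, the ring carbon bonded to sulfur. The fluorinated phenyl ring stands on C5, which is drawn with a defined configuration. No formal charge is drawn anywhere in this molecule.

The level is B3LYP-D3(BJ)/def2-SVP throughout, and the kind of energy is electronic; a barrier is counted from the separated molecules; the geometries are those optimised in the gas phase, and a solvent model enters by single-point energies on them.

The barrier of this step is 6.0 kcal/mol in the gas phase, 7.2 kcal/mol in a conductor-like polarizable continuum model of toluene; the shift with the change of medium is +1.2 kcal/mol.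

Taking the 570 counted steps of the class together, a median shift of +1.4 kcal/mol is found, and a span of +0.9 kcal/mol to +2.3 kcal/mol for eight of ten; this step is one of the counted; it lies within that span.

When a further step of the class is taken up, the barrier in the gas phase plus 1.4 kcal/mol serves as the estimate of the one in the conductor-like model of toluene; that estimate has a margin of 0.9 kcal/mol, the span's greatest distance from the median; what the margin covers is the shift's spread among the counted steps, not a model's error; at 0.9 kcal/mol the margin is over half of the median's 1.4 kcal/mol: the rule says which way the barrier shifts rather than how far.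

Carried out on this step, the rule gives 6.0 kcal/mol plus 1.4 kcal/mol, that is 7.4 kcal/mol, beside 7.2 kcal/mol computed in the conductor-like model of toluene, a distance of 0.2 kcal/mol, inside the margin; without the 1.4 kcal/mol of the rule the gap is 1.2 kcal/mol.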